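`N#CC[C:6](CC#N)=[S+:4][O-:7].FC(F)(F)[C:8]#[C:9]C(F)(F)F`

Two cyanomethyl groups stand on C6 of the sulfur-bearing partner, and a trifluoromethyl group stands on each of C8 and C9 of the other, in the step `N#CC[C:6](CC#N)=[S+:4][O-:7].FC(F)(F)[C:8]#[C:9]C(F)(F)F>>N#CC[C:6]1(CC#N)[S:4][O:7][C:9](C(F)(F)F)=[C:8]1C(F)(F)F`. As drawn, from left to right, this step is a 1,3-dipolar cycloaddition of a sulfine (a thiocarbonyl oxide) to an alkyne.

The left-hand side holds two separate molecules. One of them, `N#CC[C:6](CC#N)=[S+:4][O-:7]`, has a carbon-sulfur double bond, C6-S4, with oxygen attached at sulfur. As drawn, S4 bears a formal positive charge and O7 a formal negative charge, and the molecule is neutral overall. Each cyano group lies one methylene away from C6. The other molecule, `FC(F)(F)[C:8]#[C:9]C(F)(F)F`, is an alkyne with a C8-C9 triple bond. Each of its trifluoromethyl groups is attached directly to an alkyne carbon, and neither of these carbons carries a hydrogen. The two ends of this alkyne are alike as drawn.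

The right-hand side is a single neutral molecule, `N#CC[C:6]1(CC#N)[S:4][O:7][C:9](C(F)(F)F)=[C:8]1C(F)(F)F`. Two bonds form: C6-C8 joins the sulfine carbon to one alkyne carbon, and O7-C9 joins the sulfine oxygen to the other. C6-S4 drops to a single bond, and C6 ends with four single bonds. C8-C9, triple in the alkyne, is drawn as a double bond in the product. The formal charges on S4 and O7 are gone from the drawing. The product's ring has five members: one sulfur, one oxygen and three carbons.

Both reaction energies are taken between the separate, relaxed molecules of the two sides, the reactant side's energy being taken off the product side's; the class is one in which two molecules become one; everything here is at B3LYP-D3(BJ)/def2-SVP in the gas phase, the geometries and harmonic frequencies too; each species counts as an ideal gas at 1 atm, 298.15 K. In electronic energy the reaction energy is -68.9 kcal/mol, in free energy -50.3 kcal/mol: this step's correction comes to +18.6 kcal/mol. Two molecules end as one, so free motion has turned into vibration: the entropy term alone comes to +16.1 kcal/mol; zero-point energy and thermal enthalpy make up the other +2.5 kcal/mol of the correction. Whatever the class, over 22,021 computed steps in which two molecules become one, the largest with 28 non-hydrogen atoms, the corrections centre on a median of +18.1 kcal/mol, with four in five between +16.1 kcal/mol and +19.7 kcal/mol; without a class to go by, the estimate is the electronic reaction energy plus 18.1 kcal/mol, give or take 2.0 kcal/mol. That margin comes from the classes counted, most of them cycloadditions, and does not hold for every class: many steps that join two molecules add only about 15 kcal/mol. Within the class, over 679 counted steps, the correction has its median at +17.8 kcal/mol; +16.3 kcal/mol to +19.2 kcal/mol holds four of five; this step's own correction lies inside that range. On a further step of the class the estimate of the reaction energy in free energy is its electronic reaction energy plus 17.8 kcal/mol, give or take 1.5 kcal/mol, that range's farthest reach from its median; a margin here is on the correction alone, not on the reaction energy's own accuracy. On this step, by the count of molecules alone, -68.9 kcal/mol plus 18.1 kcal/mol gives -50.8 kcal/mol, 0.5 kcal/mol from the computed -50.3 kcal/mol: inside the count's margin of 2.0 kcal/mol. By the class's rule the estimate is -68.9 kcal/mol plus 17.8 kcal/mol, or -51.1 kcal/mol: a gap of 0.8 kcal/mol to the computed -50.3 kcal/mol, inside that rule's margin of 1.5 kcal/mol; here the coarser rule comes nearer. Oxidised sulfur needs a larger basis than def2-SVP. With the geometries unchanged, a better level, ωB97M-V/def2-TZVP, gives this step an electronic reaction energy of -56.7 kcal/mol.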